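A: Look at the bonds in `C(=O)(OC(C)C)[C:6]1[C@@H:4](c2cccc([N+]([O-])=O)c2)N(C(OC)=O)C(NC=1C)=O.c12C([N:5](C(=O)c1cccc2)[O:7])=O>>O=C1N([C:4]([C:6](=C(C)N1)C(OC(C)C)=O)c1cccc([N+](=O)[O-])c1)C(=O)OC.[N:5]1(C(c2ccccc2C1=O)=O)[OH:7]`: H4-O7 forms and C4-H4 breaks.

B: What kind of step is that?

A: The drawing shows a hydrogen atom transfer to the phthalimide N-oxyl radical.

B: Then let us read the partners. What surrounds C4 in the substrate?

A: The substrate holds a six-membered ring with two nitrogens in it. C4 is a member of that ring. It carries H4 and a phenyl ring with a nitro group, and it is bonded to a ring nitrogen that bears a methoxycarbonyl group. Its other ring neighbour is C6, which carries an isopropyl ester and is drawn with a double bond to the ring carbon that bears a methyl group.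

B: And the phthalimide oxyl?

A: O7 is bonded to N5, and N5 stands between two carbonyl groups. The unpaired electron is drawn on O7 on the left of the arrow and on C4 on the right.

B: Is H4 nearer to C4 or to O7 in the transition state, and how do those distances compare with the ones in the reactant and the product?

A: The substrate shows C4-H4 measuring 1.09 Å at the start of the path. The transition state has 1.27 Å for H4-O7 and 1.28 Å for C4-H4. On the product side, the calculation yields H4-O7 at 0.98 Å at the path's product end.

B: What about the bonds next to the reacting atoms? C6-C4 joins the carbon bearing H4 to its alkene neighbour. Does its length differ among the three structures?

A: The structures show C6-C4 measuring 1.51 Å at the start of the path, a C6-C4 distance of 1.48 Å in the transition state and a C6-C4 distance of 1.40 Å at the path's product end.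

B: And N5-O7, on the other partner?

A: There the structures show an N5-O7 distance of 1.25 Å at the start of the path, an N5-O7 distance of 1.32 Å at the transition state and an N5-O7 distance of 1.36 Å at the path's product end.

B: Now the energy. How high is the climb?

A: Here, values are gas-phase electronic energy, counted from the two partners' complex. Energies and structures were produced by a neural network potential, OrbMol v2. The potential was trained to match ωB97M-V with def2-TZVPD. Each electronic energy holds a correction from a small network taught on like steps at the potential's target DFT level. The computation gives a barrier of 23.4 kcal/mol. The barrier is counted from one conformer and arrangement of the partners, and a lower one is not ruled out.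

B: And where does the step finish?

A: The computed step carries an energy of reaction of 3.4 kcal/mol between the two end minima, where the products remain together as one complex. Zero-point energy is left out of the electronic energies, while a hydrogen moves in this step. Not drawn is a hydrogen bond at the end, from the former H4 to a carbonyl oxygen (three bonds from C4).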